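What does the barrier of the step `c1ccc(C[S@:6]([S:7][CH3:2])=[O:3])cc1>>[CH2:2]=[S:7].c1ccc(C[S:6][OH:3])cc1` come to at each level of theory, given one set of optimised structures?

The bond H2-O3 has to form, while H2-C2 and S7-S6 have to break. In the reactant, S6 carries the benzyl group and the oxygen O3, and S7 carries the methyl group built on C2. H2 therefore passes from C2 to O3, and S7 leaves S6 with C2 attached. C2-S7 rises to a double bond, and S6-O3 drops to a single bond. At the saddle point the reacting atoms H2, C2, S7, S6 and O3 form a ring of five atoms. The step drawn here, read from left to right, is a syn elimination of a thiosulfinate over five centres, giving a thiocarbonyl compound and a sulfenic acid.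

The saddle point and the minima on both sides were optimised at B3LYP-D3(BJ)/def2-SVP, and every other level is a single point on those geometries. Three questions are open. In which direction does each single-point level shift the barrier, and by how much? What does the barrier come to at each level? What is the energy of the reaction at each of them? The level is B3LYP-D3(BJ)/def2-SVP in the gas phase, the energies are given in electronic energy and a barrier is counted from the reactant at its lowest located minimum, unless something else is named.

Take the shifts one single point at a time. For the first of the three, set against B3LYP-D3(BJ)/def2-SVP, B3LYP/6-31G(d)//B3LYP-D3(BJ)/def2-SVP raises the barrier, counted from the reactant at its lowest located minimum, by 4.7 kcal/mol; both barriers are in electronic energy in the gas phase. Next in line, set against B3LYP-D3(BJ)/def2-SVP, M06-2X/def2-TZVP//B3LYP-D3(BJ)/def2-SVP raises the barrier, counted from the reactant at its lowest located minimum, by 8.9 kcal/mol; both barriers are in electronic energy in the gas phase. For the third, set against B3LYP-D3(BJ)/def2-SVP, ωB97M-V/def2-TZVP//B3LYP-D3(BJ)/def2-SVP raises the barrier, counted from the reactant at its lowest located minimum, by 10.9 kcal/mol; both barriers are in electronic energy in the gas phase.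

Now the heights of the saddle point, starting from the level of the optimisation and keeping the order of the shifts. The calculation gives a barrier of 18.9 kcal/mol above the reactant at its lowest located minimum, in electronic energy at B3LYP-D3(BJ)/def2-SVP in the gas phase. Beside it stands a barrier of 23.6 kcal/mol above the reactant at its lowest located minimum, in electronic energy at B3LYP/6-31G(d)//B3LYP-D3(BJ)/def2-SVP in the gas phase. Next comes a barrier of 27.8 kcal/mol above the reactant at its lowest located minimum, in electronic energy at M06-2X/def2-TZVP//B3LYP-D3(BJ)/def2-SVP in the gas phase. The series ends with a barrier of 29.8 kcal/mol above the reactant at its lowest located minimum, in electronic energy at ωB97M-V/def2-TZVP//B3LYP-D3(BJ)/def2-SVP in the gas phase.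

There remain the two sides of the equation: the reactant `CS[S@](=O)Cc1ccccc1` on the left, the products `C=S` and `OSCc1ccccc1` on the right. Again the level of the optimisation stands at the head of the series, and the single points keep their order. The first entry is a reaction energy that comes to 23.9 kcal/mol between the separate, relaxed molecules of the two sides, in electronic energy at B3LYP-D3(BJ)/def2-SVP in the gas phase. The second entry is a reaction energy that comes to 18.1 kcal/mol between the separate, relaxed molecules of the two sides, in electronic energy at B3LYP/6-31G(d)//B3LYP-D3(BJ)/def2-SVP in the gas phase. The third entry is a reaction energy that comes to 26.4 kcal/mol between the separate, relaxed molecules of the two sides, in electronic energy at M06-2X/def2-TZVP//B3LYP-D3(BJ)/def2-SVP in the gas phase. The fourth entry is a reaction energy that comes to 27.3 kcal/mol between the separate, relaxed molecules of the two sides, in electronic energy at ωB97M-V/def2-TZVP//B3LYP-D3(BJ)/def2-SVP in the gas phase.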